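`C[C:2](C)=[S+:6][O-:4].COC[C:7](C(=O)OC)=[CH2:1]`

I begin with the ring of reacting atoms at the saddle point: C2, S6, O4, C1 and C7, five atoms in all. Now I write the step down: `C[C:2](C)=[S+:6][O-:4].COC[C:7](C(=O)OC)=[CH2:1]>>COC[C@:7]1(C(=O)OC)[C:2](C)(C)[S:6][O:4][CH2:1]1`. I read the left side. C2 carries two methyl groups and is double-bonded to S6. S6 bears the positive charge and O4 the negative one. In the partner, C7 is double-bonded to the methylene end C1. C7 also carries the ester group and a methoxymethyl group. I read the right side. Two bonds form: C2-C7 and O4-C1. C7-C1 drops to a single bond. C2-S6 drops to a single bond. C2 and C1 both end up joined to C7, and S6 and O4 stay linked, so a ring closes. The step drawn here, read from left to right, is a 1,3-dipolar cycloaddition of a sulfine (a thiocarbonyl oxide) to an alkene. I note the shape of the saddle point: endo, with the ester carbonyl group s-trans to the reacting C7-C1 double bond.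

Where do the structures come from? The saddle point and the minima on both sides were optimised at B3LYP-D3(BJ)/def2-SVP. Every other level here is a single point on those geometries. How high is the barrier at the geometry's own level? What does each other level give? How large is each shift? I settle the convention now: energies are given in electronic energy at B3LYP-D3(BJ)/def2-SVP in the gas phase, unless something else is named, and a barrier is counted from the separated molecules.

I start from the geometry's own level. The calculation gives a barrier of 7.5 kcal/mol in electronic energy above the separated molecules at B3LYP-D3(BJ)/def2-SVP in the gas phase. For the whole step I write down a reaction energy in electronic energy between the separate, relaxed molecules of the two sides at B3LYP-D3(BJ)/def2-SVP in the gas phase that comes to -35.9 kcal/mol.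

Next I take PBE0-D3(BJ)/def2-TZVP, as a single point. The saddle point now carries a barrier of 18.0 kcal/mol in electronic energy above the separated molecules at PBE0-D3(BJ)/def2-TZVP//B3LYP-D3(BJ)/def2-SVP in the gas phase. For the whole step I note a reaction energy in electronic energy between the separate, relaxed molecules of the two sides at PBE0-D3(BJ)/def2-TZVP//B3LYP-D3(BJ)/def2-SVP in the gas phase that comes to -25.2 kcal/mol. I record the shift: in electronic energy in the gas phase, the change from B3LYP-D3(BJ)/def2-SVP to PBE0-D3(BJ)/def2-TZVP//B3LYP-D3(BJ)/def2-SVP raises the barrier, counted from the separated molecules, by 10.5 kcal/mol.

I take the remaining level, ωB97X-D/6-311+G(d,p), on those same geometries. Here the saddle point carries a barrier of 17.1 kcal/mol in electronic energy above the separated molecules at ωB97X-D/6-311+G(d,p)//B3LYP-D3(BJ)/def2-SVP in the gas phase. The whole step comes with a reaction energy in electronic energy between the separate, relaxed molecules of the two sides at ωB97X-D/6-311+G(d,p)//B3LYP-D3(BJ)/def2-SVP in the gas phase that comes to -34.7 kcal/mol. I record this shift too: in electronic energy in the gas phase, the change from B3LYP-D3(BJ)/def2-SVP to ωB97X-D/6-311+G(d,p)//B3LYP-D3(BJ)/def2-SVP raises the barrier, counted from the separated molecules, by 9.6 kcal/mol. Outside that comparison, ωB97M-V/def2-TZVP, which benchmarks usually find more accurate, gives this step a barrier of 20.5 kcal/mol and a reaction energy of -28.8 kcal/mol on the same geometries.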